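The first thought starts from the drawing alone: `COc1ccccc1[CH:9]=[CH2:6].C[C:7](=[O:8])[O:4][OH:3]>>COc1ccccc1[C@@H:9]1[CH2:6][O:3]1.C[C:7]([OH:8])=[O:4]`. The forecaster thought at once of one single step that would carry O3 onto the double bond C6-C9. The step drawn here, read from left to right, is an epoxidation of an alkene by a peracid (the Prilezhaev reaction). Partner A is `[CH2:6]=[CH:9]c1ccccc1OC`, which bears C6 and C9, and partner B is `C[C:7](=[O:8])[O:4][OH:3]`, which bears O3, O4, H3, C7 and O8.

In partner A, C9 bears the aromatic ring with its methoxy group in the ortho position, and C6 is the terminal methylene end. In partner B, O3 carries H3 and is joined through O4 to C7, and C7 bears a methyl group and the carbonyl oxygen O8. C6-O3 and C9-O3 form, and O3-O4 breaks. H3 leaves O3 and forms a new bond to O8. C6-C9 drops to a single bond, O4-C7 rises to a double bond and C7-O8 drops to a single bond. The products are `COc1ccccc1[C@@H]1CO1`, whose three-membered ring holds two carbons and one oxygen, and `CC(=O)O`.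

The forecaster reasoned that both carbon-oxygen bonds should form in that same step. It assumed that the proton transfer would lag behind the oxygen transfer. At the saddle point O3-H3 was expected to be only slightly stretched, and the forecaster judged O3-O4 to be already substantially broken. From this the forecaster inferred a length for each of these two bonds. The forecaster pictured the carbon-oxygen bonds as still long at that point. It concluded that the structure would be neither clearly like the reactants nor clearly like the products, and it judged the transition state central. The ortho-methoxyphenyl group on C9 was thought to make the double bond electron rich. The forecaster reasoned that the peracid oxygen would act as an electrophile, so the barrier should come down against a plain alkene. The forecaster guessed a figure for the barrier above the complex of the two partners.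

The calculation takes up the same questions, beginning with the bond that carries the proton. The optimised reactant has O3-H3 measuring 0.98 Å at the reactant end of the path. The saddle point has O3-H3 measuring 1.00 Å at the transition state. The forecast of 1.03 Å for O3-H3 turned out 0.03 Å too long, which counts as a hit. For the oxygen-oxygen bond the path opens with O3-O4 measuring 1.43 Å at the reactant end of the path. At the saddle point the structure shows O3-O4 measuring 1.83 Å at the transition state. The forecast of 1.85 Å for O3-O4 turned out 0.02 Å too long, which counts as a hit.

The carbon side of the structure comes next. C9-O3 at the transition state, 2.36 Å, is longer than C6-O3, 1.96 Å. The finished ring has C6-O3 measuring 1.43 Å at the product end of the path and C9-O3 measuring 1.44 Å. At O8 the transition state has H3-O8 measuring 1.75 Å at the transition state, beside H3-O8 measuring 0.99 Å at the product end of the path.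

Lengths alone leave open how far the bonding has moved. Bond orders are Wiberg bond orders in the IAO basis. How far has each bond come at the saddle point? O3-O4 has covered 47% of the way to its product bond order at the transition state, and C6-O3 has covered 41% of the way to its product bond order. C9-O3 has covered 19% of the way to its product bond order, and H3-O8 has covered 15% of the way to its product bond order. O3-H3 has covered 6% of the way to its product bond order. The several forming and breaking bonds have made 26% of their change in bond order on average. The blind forecast that the transition state would be central does not hold: this is an early transition state.

The motion across the saddle point belongs to a single imaginary frequency of 442i cm-1. C6-O3 makes up 48% of the stretching of the several forming and breaking bonds in the imaginary mode, and O3-O4 makes up 33% of the stretching of the several forming and breaking bonds in the imaginary mode. The calculation also assigns a synchronicity of 0.64 at the transition state. The path runs in two stages through a single transition state, with no minimum between them.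

The energies remain. Unless the sentence names something else, read every energy as electronic energy at B3LYP-D3(BJ)/def2-SVP in the gas phase and every barrier as measured from the complex of the two partners. Bringing the two molecules into their saddle-point shapes has a price on each side: the electronic distortion energy of partner B at B3LYP-D3(BJ)/def2-SVP in the gas phase, 25.0 kcal/mol, is larger than that of partner A, 2.8 kcal/mol. Set against this stands an electronic interaction energy of -20.1 kcal/mol between the two distorted partners at the transition state at B3LYP-D3(BJ)/def2-SVP in the gas phase. Over the whole path there is a reaction energy of -48.7 kcal/mol between the minima at the two ends of the path, in electronic energy at B3LYP-D3(BJ)/def2-SVP in the gas phase. The step itself has a barrier that comes to 19.0 kcal/mol above the complex of the two partners, in electronic energy at B3LYP-D3(BJ)/def2-SVP in the gas phase. The blind forecast of 14.0 kcal/mol for the barrier in electronic energy above the complex of the two partners at B3LYP-D3(BJ)/def2-SVP in the gas phase turned out 5.0 kcal/mol too low.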